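Let us stand at the board and look at what sits around the reacting atoms in `CC(C)C[CH2:2][C:6][O:7]C>>CC(C)C/[CH:2]=[CH:6]\[O:7]C`. On the left, C6 carries just two bonds: one to O7, the oxygen of a methoxy group, and one to C2. It has no hydrogen of its own. Its neighbour C2 carries H2, a second hydrogen and an isobutyl group. On the right, the former H2 sits on C6, the methoxy group is still on C6, and the isobutyl group is still on C2. So H2-C6 forms, H2-C2 breaks and C2-C6 rises to a double bond.

As drawn, from left to right, this step is a 1,2-shift of hydrogen in a singlet carbene.

The saddle point and the minima on both sides are optimised at B3LYP-D3(BJ)/def2-SVP, and every other level we use is a single point on those geometries. That leaves three questions on the board. How high is the saddle point for the passage of H2 from C2 to C6? How much does that figure depend on the level? And what energy separates the two sides of the step? To talk about energies at all we fix our terms: barriers are counted from the reactant at its lowest located minimum; unless something else is named they are given in electronic energy, in the gas phase, at B3LYP-D3(BJ)/def2-SVP.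

We begin with the shifts and take the levels name by name. The first name on our list differs from the geometry's level in both functional and basis set: set against B3LYP-D3(BJ)/def2-SVP, M06-2X/6-311+G(d,p)//B3LYP-D3(BJ)/def2-SVP moves the barrier, counted from the reactant at its lowest located minimum, by 0.6 kcal/mol, which counts as about the same, both in electronic energy in the gas phase. Now we change the name and keep the basis set of the geometry's level. Set against B3LYP-D3(BJ)/def2-SVP, ωB97X-D/def2-SVP//B3LYP-D3(BJ)/def2-SVP moves the barrier, counted from the reactant at its lowest located minimum, by 0.2 kcal/mol, which counts as about the same, both in electronic energy in the gas phase. We keep that name and write the other basis set beside it. Set against B3LYP-D3(BJ)/def2-SVP, ωB97X-D/def2-TZVP//B3LYP-D3(BJ)/def2-SVP moves the barrier, counted from the reactant at its lowest located minimum, by 0.9 kcal/mol, which counts as about the same, both in electronic energy in the gas phase.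

Now we come to the heights themselves, for the passage of H2 between its two carbons: on the geometries optimised at B3LYP-D3(BJ)/def2-SVP, the saddle point's and those of the minima on both sides, the barrier in electronic energy above the reactant at its lowest located minimum in the gas phase comes to 19.7 kcal/mol at B3LYP-D3(BJ)/def2-SVP, 20.3 kcal/mol at M06-2X/6-311+G(d,p), 20.7 kcal/mol at ωB97M-V/def2-TZVP, 19.9 kcal/mol at ωB97X-D/def2-SVP and 20.6 kcal/mol at ωB97X-D/def2-TZVP.

The last question leaves the saddle point aside and concerns the two ends of the path. We begin the column with a -43.0 kcal/mol reaction energy in electronic energy between the separate, relaxed molecules of the two sides at B3LYP-D3(BJ)/def2-SVP in the gas phase. Beside it we write a -40.8 kcal/mol reaction energy in electronic energy between the separate, relaxed molecules of the two sides at M06-2X/6-311+G(d,p)//B3LYP-D3(BJ)/def2-SVP in the gas phase. The third entry on the board is a -39.8 kcal/mol reaction energy in electronic energy between the separate, relaxed molecules of the two sides at ωB97M-V/def2-TZVP//B3LYP-D3(BJ)/def2-SVP in the gas phase. Then comes a -42.0 kcal/mol reaction energy in electronic energy between the separate, relaxed molecules of the two sides at ωB97X-D/def2-SVP//B3LYP-D3(BJ)/def2-SVP in the gas phase. We close the column with a -41.4 kcal/mol reaction energy in electronic energy between the separate, relaxed molecules of the two sides at ωB97X-D/def2-TZVP//B3LYP-D3(BJ)/def2-SVP in the gas phase.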